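The labelled reaction, as drawn, is `C[C:9](C)([CH3:4])[N+:3](C)(C)[O-:6]>>C[C:9](C)=[CH2:4].C[N:3](C)[OH:6]`. As drawn, from left to right, this step is a Cope elimination. The reactant `C[C:9](C)([CH3:4])[N+:3](C)(C)[O-:6]` is neutral overall and carries two formal charges on adjacent atoms: N3 bears the positive charge and O6, bonded to it, the negative one. N3 has four substituents: O6, two methyl groups and the tertiary carbon C9. C9 has four substituents of its own: N3 and three methyl carbons, and it carries no hydrogen. The three methyl carbons on C9 are alike as drawn; the labels single out one of them as C4, and one of its three hydrogens is called H4 here. The reacting atoms form one connected chain: H4 sits on C4, C4 on C9, C9 on N3 and N3 on O6. Between H4 and O6 in this chain stand three atoms, C4, C9 and N3. Four bonds change in the step. H4-C4 breaks, and H4 is taken up by the negatively charged oxygen. C9-N3 breaks as well, and this cleavage divides the single reactant molecule into two product molecules. In the alkene `[CH2:4]=[C:9](C)C`, C4-C9 has risen to a double bond: C9 keeps its two methyl groups, and C4 is now a methylene end. In the hydroxylamine `C[N:3](C)[OH:6]`, the new bond is H4-O6, and the uncharged N3 bears its two methyl groups and the hydroxyl oxygen O6. In this class one molecule passes through the saddle point; level, geometries and harmonic frequencies: B3LYP-D3(BJ)/def2-SVP, gas phase; both barriers count from the reactant at its lowest located minimum. Added here is the change in zero-point energy, the energy that a molecule's vibrations keep even at absolute zero. 16.8 kcal/mol in electronic energy, 13.0 kcal/mol with zero-point energy: a correction of -3.8 kcal/mol. Four in five of 63 counted reactions of the class show a correction from -4.8 kcal/mol to -3.5 kcal/mol, median -4.3 kcal/mol. Among these reactions a correction of -4.3 kcal/mol brought the electronic barrier to the one with zero-point energy, within a margin of 0.8 kcal/mol, in at least four cases in five. For this reaction the median correction gives 12.5 kcal/mol, the computed barrier 13.0 kcal/mol: a gap of 0.5 kcal/mol, inside the margin. On the same geometries the more reliable ωB97M-V/def2-TZVP gives this step an electronic barrier of 27.1 kcal/mol.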